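`CC[N:4]=[N+:2]=[N-:7].COC(=O)O[CH:9]=[C:5](C)C`

Five atoms make up the ring in which the bonds change at the saddle point, N4, N2, N7, C5 and C9, and the step as drawn is `CC[N:4]=[N+:2]=[N-:7].COC(=O)O[CH:9]=[C:5](C)C>>CC[N:4]1[N:2]=[N:7][C:5](C)(C)[C@H:9]1OC(=O)OC`. The step drawn here, read from left to right, is a 1,3-dipolar cycloaddition of an azide to an alkene.

Reading the drawing, N4 carries the ethyl group, N2 is the middle nitrogen of the azide and N7 is its end nitrogen. On the alkene, C9 carries the oxygen of the methyl carbonate group and C5 carries two methyl groups. Two bonds form: N4-C9 and N7-C5. C9-C5 drops to a single bond, and N4-N2 drops to a single bond.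

A chemist planning this step has three plain questions. How high is the barrier? How much energy separates the two sides? And how far do those two numbers differ from one level of theory to another? The saddle point and the minima on both sides were optimised at B3LYP-D3(BJ)/def2-SVP, and every other level here is a single point on those structures. For the numbers that come, the level is B3LYP-D3(BJ)/def2-SVP in the gas phase, the energies are given in electronic energy and a barrier is counted from the separated molecules, unless something else is named.

The calculation starts us off with a barrier that comes to 13.1 kcal/mol above the separated molecules, in electronic energy at B3LYP-D3(BJ)/def2-SVP in the gas phase. Beside it stands a -32.6 kcal/mol reaction energy between the separate, relaxed molecules of the two sides, in electronic energy at B3LYP-D3(BJ)/def2-SVP in the gas phase.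

What does a swap of basis set alone do? That single point brings a barrier that comes to 12.6 kcal/mol above the separated molecules, in electronic energy at B3LYP-D3(BJ)/6-31G(d)//B3LYP-D3(BJ)/def2-SVP in the gas phase, and with it a -33.5 kcal/mol reaction energy between the separate, relaxed molecules of the two sides, in electronic energy at B3LYP-D3(BJ)/6-31G(d)//B3LYP-D3(BJ)/def2-SVP in the gas phase. With B3LYP-D3(BJ)/def2-SVP as the reference, B3LYP-D3(BJ)/6-31G(d)//B3LYP-D3(BJ)/def2-SVP moves the barrier, counted from the separated molecules, by no more than 0.5 kcal/mol, in electronic energy in the gas phase: the two values count as about the same.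

Now a different functional and a different basis set at once. This single point yields a barrier that comes to 18.3 kcal/mol above the separated molecules, in electronic energy at PBE0-D3(BJ)/def2-TZVP//B3LYP-D3(BJ)/def2-SVP in the gas phase, along with a -33.6 kcal/mol reaction energy between the separate, relaxed molecules of the two sides, in electronic energy at PBE0-D3(BJ)/def2-TZVP//B3LYP-D3(BJ)/def2-SVP in the gas phase. With B3LYP-D3(BJ)/def2-SVP as the reference, PBE0-D3(BJ)/def2-TZVP//B3LYP-D3(BJ)/def2-SVP gives a barrier, counted from the separated molecules, that is 5.2 kcal/mol higher, in electronic energy in the gas phase.

What of the next functional on the list? Here the step shows a barrier that comes to 18.9 kcal/mol above the separated molecules, in electronic energy at M06-2X/6-311+G(d,p)//B3LYP-D3(BJ)/def2-SVP in the gas phase, and the two sides are separated by a -36.9 kcal/mol reaction energy between the separate, relaxed molecules of the two sides, in electronic energy at M06-2X/6-311+G(d,p)//B3LYP-D3(BJ)/def2-SVP in the gas phase. With B3LYP-D3(BJ)/def2-SVP as the reference, M06-2X/6-311+G(d,p)//B3LYP-D3(BJ)/def2-SVP gives a barrier, counted from the separated molecules, that is 5.8 kcal/mol higher, in electronic energy in the gas phase.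

Two levels remain. One of them returns a barrier that comes to 20.2 kcal/mol above the separated molecules, in electronic energy at ωB97M-V/def2-TZVP//B3LYP-D3(BJ)/def2-SVP in the gas phase, paired with a -36.6 kcal/mol reaction energy between the separate, relaxed molecules of the two sides, in electronic energy at ωB97M-V/def2-TZVP//B3LYP-D3(BJ)/def2-SVP in the gas phase. With B3LYP-D3(BJ)/def2-SVP as the reference, ωB97M-V/def2-TZVP//B3LYP-D3(BJ)/def2-SVP gives a barrier, counted from the separated molecules, that is 7.1 kcal/mol higher, in electronic energy in the gas phase.

The other one returns a barrier that comes to 23.0 kcal/mol above the separated molecules, in electronic energy at ωB97X-D/def2-TZVP//B3LYP-D3(BJ)/def2-SVP in the gas phase, paired with a -32.3 kcal/mol reaction energy between the separate, relaxed molecules of the two sides, in electronic energy at ωB97X-D/def2-TZVP//B3LYP-D3(BJ)/def2-SVP in the gas phase. With B3LYP-D3(BJ)/def2-SVP as the reference, ωB97X-D/def2-TZVP//B3LYP-D3(BJ)/def2-SVP gives a barrier, counted from the separated molecules, that is 9.9 kcal/mol higher, in electronic energy in the gas phase.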